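In this case the forecaster worked from structures alone. What it was shown took in the two molecules, the bonds that change, the level and the medium. The energies, lengths and charges of the calculation lay outside what it was shown.

The reaction as drawn is `FC(F)(F)OC[C:6]#[CH:4].Cl[B:5](Cl)[Cl:7]>>FC(F)(F)OC/[C:6](=[CH:4]/[Cl:7])[B:5](Cl)Cl`. As drawn, from left to right, this step is a haloboration of an alkyne, boron and the halogen adding to one side over four centres. Partner A is `[CH:4]#[C:6]COC(F)(F)F`, which bears C4 and C6, and partner B is `Cl[B:5](Cl)[Cl:7]`, which bears B5 and Cl7.

The drawing can be read directly. The alkyne has a terminal carbon, C4, which bears hydrogen, and an internal carbon, C6, which is joined to the methylene group of the side chain. That methylene group carries the oxygen, and the oxygen carries the trifluoromethyl group. In partner B, the boron atom B5 carries three chlorine atoms, one of which is Cl7. In the product, C6-B5 is a new bond and C4-Cl7 is a new bond, while B5-Cl7 is lost. Cl7 thus passes from boron to the terminal carbon, and C4 and C6, joined by a triple bond on the left, are joined by a double bond on the right.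

The forecaster reasoned that the step would run as a single four-centre event. It reasoned that the empty boron orbital would accept density from the alkyne while chloride was pushed to the far carbon. The forecaster argued that the strength of the boron-chlorine bond would be offset by the strength of the forming carbon-boron bond. The forecaster judged that the four-centre geometry would make no heavy demand on a linear alkyne. From that balance a definite barrier was expected above the separated molecules. Formation of the bond to boron was expected to run in front of the chloride transfer. The carbon-boron bond should then be advanced at the saddle point, and the boron-chlorine bond should be stretched to a limited degree. The forecaster concluded that the transition state would be central.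

The optimised saddle point has a single imaginary frequency of 196i cm-1. The bond from the internal carbon to boron stands there at a C6-B5 distance of 1.71 Å at the transition state. The forecast of 1.80 Å for C6-B5 was 0.09 Å too long, which counts as a hit. The path ends with a C6-B5 distance of 1.55 Å at the product end of the path.

For the bond that breaks, the path opens with a B5-Cl7 distance of 1.75 Å at the reactant end of the path and reaches a B5-Cl7 distance of 1.92 Å at the transition state. On the tie between boron and chlorine, the forecast of 2.00 Å for B5-Cl7 was 0.08 Å too long, which counts as a hit. The remaining bond appears with a C4-Cl7 distance of 2.46 Å, and the path ends with a C4-Cl7 distance of 1.72 Å at the product end of the path.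

Lengths alone leave open how far each bond has come. The bond orders are of Wiberg's kind, in the IAO basis and the charges are IAO charges, at B3LYP-D3(BJ)/def2-SVP. The saddle point carries a bond order of 0.63 for C6-B5 at the transition state, a bond order of 0.25 for C4-Cl7 and a bond order of 0.83 for B5-Cl7. The carbon-carbon link stands at a bond order of 2.17 for C6-C4. C6-B5 has covered 60% of the way to its product bond order, and C4-Cl7 has covered 22% of the way to its product bond order. B5-Cl7 has covered 33% of the way to its product bond order. The three forming and breaking bonds have made 38% of their change in bond order on average. The blind forecast that the transition state would be central does not hold: the saddle point is early.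

The movement of charge comes next. Partner A has given up 0.30 e of charge at the transition state, and partner B has taken up 0.30 e of charge at the transition state. The terminal carbon C4 opens with a charge of -0.19 e on C4 at the reactant end of the path and reaches a charge of 0.04 e on C4 at the transition state. The migrating atom Cl7 opens with a charge of -0.03 e on Cl7 at the reactant end of the path and reaches a charge of -0.14 e on Cl7 at the transition state.

The orbitals of the separated partners stand beside this. The gap from the HOMO of partner A to the LUMO of partner B at B3LYP-D3(BJ)/def2-SVP, 6.5 eV, is smaller than the gap from the HOMO of partner B to the LUMO of partner A at B3LYP-D3(BJ)/def2-SVP, 8.6 eV.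

The energy of the step remains. Barriers are counted from the separated molecules; unless something else is named they are given in electronic energy, in the gas phase, at ωB97M-V/def2-TZVP//B3LYP-D3(BJ)/def2-SVP. Between the two sides of the reaction the calculation places a -19.1 kcal/mol reaction energy in electronic energy between the separate, relaxed molecules of the two sides at ωB97M-V/def2-TZVP//B3LYP-D3(BJ)/def2-SVP in the gas phase.

The climb to the saddle point can be divided between the partners. The electronic distortion energy of partner B at B3LYP-D3(BJ)/def2-SVP in the gas phase, 26.7 kcal/mol, is larger than that of partner A, 14.3 kcal/mol. Set against this cost is an electronic interaction energy of -28.5 kcal/mol between the two distorted partners at the transition state at B3LYP-D3(BJ)/def2-SVP in the gas phase. The 14.3 kcal/mol of electronic energy to distort partner A, the 26.7 kcal/mol of electronic energy to distort partner B and the electronic interaction energy of -28.5 kcal/mol between them add up to the barrier of 12.5 kcal/mol in electronic energy above the separated molecules at B3LYP-D3(BJ)/def2-SVP in the gas phase.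

The main figure for the climb is a barrier of 17.0 kcal/mol in electronic energy above the separated molecules at ωB97M-V/def2-TZVP//B3LYP-D3(BJ)/def2-SVP in the gas phase. The blind forecast of 19.0 kcal/mol for the barrier in electronic energy above the separated molecules at ωB97M-V/def2-TZVP//B3LYP-D3(BJ)/def2-SVP in the gas phase was 2.0 kcal/mol too high, which counts as a hit.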